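Look at what hangs on the reacting carbons in `Cl[C:7](CCC/[CH:4]=[CH:8]/[CH:9]=[CH2:6])=[CH2:2]>>Cl[C@@:7]12CCC[C@@H:4]1[CH:8]=[CH:9][CH2:6][CH2:2]2`. C7 carries a chlorine and a chain of three methylene groups, and its double bond runs out to C2, a methylene end. The chain leads to C4, which carries one hydrogen and opens a run of two double bonds joined by a single bond; that run ends at the methylene carbon C6. Reading across to the product, C6-C2 and C4-C7 are new bonds. C9-C8 rises to a double bond. Each of C6-C9, C8-C4 and C2-C7 drops to a single bond. The product has a five-membered ring and a six-membered ring sharing C4-C7, with the chlorine on C7.

The step drawn here, read from left to right, is an intramolecular Diels-Alder reaction.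

The saddle point and the minima on both sides were optimised at B3LYP-D3(BJ)/def2-SVP, and every other level here is a single point on those geometries. In the calculation, the saddle point has a cis ring fusion. How high is the barrier, what is the reaction energy, and how far do those numbers differ from level to level?

Unless something else is named, barriers are counted from the reactant at its lowest located minimum and given in electronic energy, in the gas phase, at B3LYP-D3(BJ)/def2-SVP. The starting figure for this step is a barrier of 21.0 kcal/mol at B3LYP-D3(BJ)/def2-SVP in the gas phase, in electronic energy, above the reactant at its lowest located minimum. Across the whole step there is a reaction energy of -35.6 kcal/mol at B3LYP-D3(BJ)/def2-SVP in the gas phase, in electronic energy, between the reactant and the product, each at its lowest located minimum.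

Now take B3LYP/def2-SVP: what comes out there? The calculation gives a barrier of 28.2 kcal/mol at B3LYP/def2-SVP//B3LYP-D3(BJ)/def2-SVP in the gas phase, in electronic energy, above the reactant at its lowest located minimum. For the whole step it has a reaction energy of -29.8 kcal/mol at B3LYP/def2-SVP//B3LYP-D3(BJ)/def2-SVP in the gas phase, in electronic energy, between the reactant and the product, each at its lowest located minimum. In electronic energy in the gas phase, the change from B3LYP-D3(BJ)/def2-SVP to B3LYP/def2-SVP//B3LYP-D3(BJ)/def2-SVP raises the barrier, counted from the reactant at its lowest located minimum, by 7.2 kcal/mol.

Next comes a different functional with a different basis set, M06-2X/6-31G(d). Here the step has a barrier of 23.3 kcal/mol at M06-2X/6-31G(d)//B3LYP-D3(BJ)/def2-SVP in the gas phase, in electronic energy, above the reactant at its lowest located minimum. Its overall balance is a reaction energy of -41.4 kcal/mol at M06-2X/6-31G(d)//B3LYP-D3(BJ)/def2-SVP in the gas phase, in electronic energy, between the reactant and the product, each at its lowest located minimum. In electronic energy in the gas phase, the change from B3LYP-D3(BJ)/def2-SVP to M06-2X/6-31G(d)//B3LYP-D3(BJ)/def2-SVP raises the barrier, counted from the reactant at its lowest located minimum, by 2.3 kcal/mol.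

Two levels remain, ωB97M-V/def2-TZVP and ωB97X-D/def2-TZVP, which share a basis set. What do they give for this step? One single point returns a barrier of 26.8 kcal/mol at ωB97M-V/def2-TZVP//B3LYP-D3(BJ)/def2-SVP in the gas phase, in electronic energy, above the reactant at its lowest located minimum. Beside it stands a reaction energy of -38.8 kcal/mol at ωB97M-V/def2-TZVP//B3LYP-D3(BJ)/def2-SVP in the gas phase, in electronic energy, between the reactant and the product, each at its lowest located minimum. In electronic energy in the gas phase, the change from B3LYP-D3(BJ)/def2-SVP to ωB97M-V/def2-TZVP//B3LYP-D3(BJ)/def2-SVP raises the barrier, counted from the reactant at its lowest located minimum, by 5.8 kcal/mol. The other single point returns a barrier of 28.5 kcal/mol at ωB97X-D/def2-TZVP//B3LYP-D3(BJ)/def2-SVP in the gas phase, in electronic energy, above the reactant at its lowest located minimum. With it comes a reaction energy of -37.3 kcal/mol at ωB97X-D/def2-TZVP//B3LYP-D3(BJ)/def2-SVP in the gas phase, in electronic energy, between the reactant and the product, each at its lowest located minimum. In electronic energy in the gas phase, the change from B3LYP-D3(BJ)/def2-SVP to ωB97X-D/def2-TZVP//B3LYP-D3(BJ)/def2-SVP raises the barrier, counted from the reactant at its lowest located minimum, by 7.5 kcal/mol.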